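On seeing the two structures, the forecaster thought of an insertion of a cumulene carbon into a carbon-hydrogen bond. The drawn molecules fix the bookkeeping. Partner A is `N[CH:6]1CC1C=O`, which bears C6 and H6, and partner B is `[NH:2]=[C:9]=O`, which bears N2 and C9. C6 is a carbon of a three-membered ring and carries an amino group as well as H6, and the aldehyde group sits on a neighbouring ring carbon. In the product, `[NH2:2][C:9](=O)[C:6]1(N)CC1C=O`, the new bond C6-C9 forms, the new bond N2-H6 forms, and C6-H6 breaks. The reacting atoms C6, H6, N2 and C9 make up a ring of four atoms at the transition state.

The forecaster reasoned that a four-centred addition of this kind to a saturated carbon should be costly. It reasoned that the hydrogen would have to leave as a proton toward a nitrogen of weak basicity, while the carbon left behind would take on carbanion-like character. The forecaster argued that the amino group should weaken the bond to hydrogen slightly and should ease the approach of the cumulene carbon. It thought that a cyclopropane carbon might tolerate negative charge somewhat better than an ordinary alkane carbon. Neither effect was expected to make the step easy, and the aldehyde group was expected to count for little at its distance. For the geometry, the forecaster pictured a new carbon-carbon bond that would still be long. The breaking bond to hydrogen was expected to be stretched, with the hydrogen roughly midway toward nitrogen. From these two features the forecaster concluded that the transition state should be central.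

The calculation takes up the geometry at once. In the optimised saddle point the new carbon-carbon contact appears as C6-C9 measuring 1.81 Å at the transition state, against C6-C9 measuring 1.52 Å at the product end of the path. On this distance, the blind forecast of 2.15 Å for C6-C9 at the transition state is 0.34 Å longer than the calculated value. The bond to the migrating hydrogen starts with C6-H6 measuring 1.10 Å at the reactant end of the path, and the saddle point has C6-H6 measuring 1.28 Å at the transition state. The forecast of 1.40 Å for C6-H6 is 0.12 Å longer than the calculated value and counts as a hit. On the receiving side the same structure shows N2-H6 measuring 1.45 Å.

How far each bond has come is counted in bond orders, and by bond order is meant the Wiberg bond order in the IAO basis, by charge the IAO charge, at B3LYP-D3(BJ)/def2-SVP. On that count C6-C9 has covered 55% of the way to its product bond order at the transition state, and C6-H6 has covered 57% of the way to its product bond order. For the bond to nitrogen, N2-H6 has covered 31% of the way to its product bond order. As a whole, on average the three forming and breaking bonds stand at 47% of their change in bond order. Concerning the position along the path: the blind forecast that the transition state would be central holds: this is a central transition state.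

The electron count of the two molecules is part of the same analysis, in which partner A has given up 0.29 e of charge at the transition state. The migrating hydrogen carries a charge of 0.14 e on H6 at the reactant end of the path and a charge of 0.32 e on H6 at the transition state.

There remains the height of the saddle point. As a convention, unless something else is named, an energy here is an electronic energy at ωB97M-V/def2-TZVP on geometries from B3LYP-D3(BJ)/def2-SVP in the gas phase, and a barrier is counted from the complex of the two partners. In an analysis by distortion and interaction, the 33.4 kcal/mol of electronic energy to distort partner A, the 35.8 kcal/mol of electronic energy to distort partner B and the electronic interaction energy of -10.6 kcal/mol between them add up to the barrier of 58.6 kcal/mol in electronic energy above the separated molecules at B3LYP-D3(BJ)/def2-SVP in the gas phase. The step ends with a reaction energy in electronic energy between the minima at the two ends of the path at ωB97M-V/def2-TZVP//B3LYP-D3(BJ)/def2-SVP in the gas phase that comes to -14.6 kcal/mol. For the climb itself the computed result is a barrier of 65.6 kcal/mol in electronic energy above the complex of the two partners at ωB97M-V/def2-TZVP//B3LYP-D3(BJ)/def2-SVP in the gas phase. The blind forecast of 46.0 kcal/mol for the barrier in electronic energy above the complex of the two partners at ωB97M-V/def2-TZVP//B3LYP-D3(BJ)/def2-SVP in the gas phase lies 19.6 kcal/mol under the calculated value.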